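`CC(C)C[C:9]1=[CH:5][C@@H:3](C)[C:2](=[O:7])[CH2:1]1`

Start with the bonds that have to be broken and made, C3-C2 and C1-C2 on the breaking side, and read them off the reaction as drawn: `CC(C)C[C:9]1=[CH:5][C@@H:3](C)[C:2](=[O:7])[CH2:1]1>>CC(C)C[C:9](/[CH:5]=[CH:3]/C)=[CH2:1].[C-:2]#[O+:7]`. The step drawn here, read from left to right, is a cheletropic loss of carbon monoxide from a cyclic ketone to a diene.

What does the reactant look like? It is a cyclic ketone, and its ring holds five carbon atoms and one carbon-carbon double bond. Walk round that ring with the labels. C2 is the carbonyl carbon, doubly bonded to O7. On one side of C2 stands C1, a methylene carbon. On the other side stands C3, a stereocentre carrying a methyl group and one hydrogen. C3 is joined to C5, a ring carbon with one hydrogen, and C5 is doubly bonded to C9. C9 carries an isobutyl group and closes the ring through its bond to C1.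

Now, what happens to each bond? C3-C2 breaks and C1-C2 breaks, so C2 and O7 leave as carbon monoxide, and C2-O7 rises to a triple bond. Do C3 and C1 join each other? No: no bond forms here between atoms that were apart in the reactant. What gets made is bond order. C3-C5 rises to a double bond, C9-C1 rises to a double bond, and C5-C9 drops to a single bond.

Which diene do you get? The ring is gone, and the four carbons C1, C9, C5 and C3 now form an open chain with two double bonds. C1 is a terminal methylene carbon. C9 keeps its isobutyl group, C5 keeps its one hydrogen, and C3 keeps its methyl group and one hydrogen but is no longer a stereocentre. The double bond C3-C5 is drawn trans, with C9 and the methyl group on opposite sides.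

What, then, do the reacting atoms bear? You have a methyl group on C3, right beside the carbonyl carbon, and an isobutyl group on C9, one bond away from C1. C1 and C5 bear hydrogen alone.

Counted from the minimum at the reactant end of the path, the energies are electronic, at B3LYP-D3(BJ)/def2-SVP in the gas phase; how far a bond has come is measured by the share made of its change in Wiberg bond order from end to end of the path. 52.5 kcal/mol is the barrier, +29.4 kcal/mol the reaction energy. The saddle point in numbers: C3-C2 2.15 Å (bond order 0.38) and C1-C2 2.09 Å (bond order 0.42). 58%: so far, on the mean, the two breaking bonds have come at the saddle point; over 333 steps of the class, computed alike, the median is 58%, and the middle eight tenths run from 56% to 60%: this step lies inside that span. Cut in two at their median reaction energy, +28.4 kcal/mol, these steps stand so: the less uphill half has its saddle points at a median of 57%, the other half at 58%: within a point of each other: in this class the two halves do not part; this step is of the more uphill half. Beside two other classes computed alike, from the most downhill on, each with its median reaction energy and the median of how far the bonds have come at its saddle points: 120 steps of the kind an epoxidation of an alkene by a peracid (the Prilezhaev reaction): -52.6 kcal/mol, 28%; 657 steps of the kind a 1,3-dipolar cycloaddition of a diazo compound to an alkene: -23.3 kcal/mol, 34%; this step's own class, 333 steps: +28.4 kcal/mol, 58%. Within 2 points of the median of this step's class: there lie eight of ten or more of its steps, and so much a next step of the class has to allow for. At the more reliable ωB97M-V/def2-TZVP the median reaction energy for the 1,3-dipolar cycloaddition of a diazo compound to an alkene would be about -31 kcal/mol in place of -23.3 kcal/mol.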